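The question is how high the barrier of the step below stands at each of four levels of theory, and what shift separates each level from the level of the geometry.

In the drawn reaction `C[C:1](=[CH2:7])[C:6](Cl)=[CH2:9].FC[CH:2]=[O:8]>>C[C:1]1=[C:6](Cl)[CH2:9][O:8][C@H:2](CF)[CH2:7]1`, C1 bears a methyl group and its neighbour C6 bears a chlorine atom, while the methylene ends C7 and C9 stand on these two carbons. On the other side, C2 is the carbonyl carbon, with a hydrogen and a fluoromethyl group, and O8 is its oxygen. Two bonds form: C7-C2 and C9-O8. C2-O8 drops to a single bond, C1-C6 rises to a double bond, and C7-C1 and C6-C9 each drop to a single bond. The product is a six-membered ring of C1, C6, C9, O8, C2 and C7. In that ring, C7 stands between C1 and C2, C9 stands between C6 and O8, and the methyl group, the chlorine atom and the fluoromethyl group remain on their original carbons.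

As drawn, from left to right, this step is a hetero-Diels-Alder reaction of a diene with a heterodienophile.

The saddle point and the minima on both sides were optimised at B3LYP-D3(BJ)/def2-SVP in gas phase. At that saddle point the reacting atoms form a ring of six atoms, and its shape is exo. Every other level is a single point on those structures. How high is the barrier at each level? What reaction energy belongs to each? And how far does each barrier lie from the one at the level of the geometry?

Here the level is B3LYP-D3(BJ)/def2-SVP in the gas phase, energies are told in electronic energy and a barrier is measured from the separated molecules, save where something else is named. The calculation gives the step a barrier of 17.1 kcal/mol at B3LYP-D3(BJ)/def2-SVP in the gas phase, in electronic energy, above the separated molecules. A first single point yields a barrier of 22.8 kcal/mol at B3LYP/6-31G(d)//B3LYP-D3(BJ)/def2-SVP in the gas phase, in electronic energy, above the separated molecules. A second brings a barrier of 20.9 kcal/mol at ωB97X-D/def2-SVP//B3LYP-D3(BJ)/def2-SVP in the gas phase, in electronic energy, above the separated molecules. A third supplies a barrier of 23.0 kcal/mol at ωB97X-D/6-311+G(d,p)//B3LYP-D3(BJ)/def2-SVP in the gas phase, in electronic energy, above the separated molecules.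

Now the reaction energies. The step comes out with a reaction energy of -33.2 kcal/mol at B3LYP-D3(BJ)/def2-SVP in the gas phase, in electronic energy, between the separate, relaxed molecules of the two sides. The first single point assigns it a reaction energy of -27.8 kcal/mol at B3LYP/6-31G(d)//B3LYP-D3(BJ)/def2-SVP in the gas phase, in electronic energy, between the separate, relaxed molecules of the two sides. The second assigns it a reaction energy of -38.3 kcal/mol at ωB97X-D/def2-SVP//B3LYP-D3(BJ)/def2-SVP in the gas phase, in electronic energy, between the separate, relaxed molecules of the two sides. The third assigns it a reaction energy of -32.1 kcal/mol at ωB97X-D/6-311+G(d,p)//B3LYP-D3(BJ)/def2-SVP in the gas phase, in electronic energy, between the separate, relaxed molecules of the two sides.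

The shifts of the barrier remain, taken in the same order. Set against B3LYP-D3(BJ)/def2-SVP, B3LYP/6-31G(d)//B3LYP-D3(BJ)/def2-SVP raises the barrier, counted from the separated molecules, by 5.7 kcal/mol; both barriers are in electronic energy in the gas phase. Next, set against B3LYP-D3(BJ)/def2-SVP, ωB97X-D/def2-SVP//B3LYP-D3(BJ)/def2-SVP raises the barrier, counted from the separated molecules, by 3.8 kcal/mol; both barriers are in electronic energy in the gas phase. Finally, set against B3LYP-D3(BJ)/def2-SVP, ωB97X-D/6-311+G(d,p)//B3LYP-D3(BJ)/def2-SVP raises the barrier, counted from the separated molecules, by 5.9 kcal/mol; both barriers are in electronic energy in the gas phase.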